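In `COC[c:8]1[n:3][n:9](C)[c:2](=O)[o:4]1`, the five-membered ring holds C8, N3, N9, C2 and O4; C8 carries a methoxymethyl group through its methylene carbon, N9 carries a methyl group, and C2 carries a carbonyl oxygen outside the ring. The reaction as drawn is `COC[c:8]1[n:3][n:9](C)[c:2](=O)[o:4]1>>COC[C:8]#[N+:3][N-:9]C.O=[C:2]=[O:4]`. The step drawn here, read from left to right, is a loss of carbon dioxide from a 1,3,4-oxadiazol-2(3H)-one to a nitrile imine. Two ring bonds break: C8-O4, between the carbon bearing the methoxymethyl group and the ring oxygen, and N9-C2, between the methylated nitrogen and the carbonyl carbon. The fragment with C2 and O4 is `O=[C:2]=[O:4]`, in which C2 has two oxygen neighbours, the carbonyl oxygen and O4, and C2-O4 is drawn as a double bond. The fragment with C8, N3 and N9 is the open chain `COC[C:8]#[N+:3][N-:9]C`. There C8-N3 is drawn as a triple bond, with C8 joined to the methylene carbon and N3 alone; N3 carries a formal positive charge, and N9, joined to N3 and its methyl group, carries a formal negative charge. Every barrier is taken from the reactant at its lowest located minimum; every barrier here is an electronic energy at B3LYP-D3(BJ)/def2-SVP; every structure stays as optimised in the gas phase; a solvent model changes the energy alone. For this step the calculation gives a barrier of 49.5 kcal/mol in a conductor-like polarizable continuum model of acetonitrile and of 50.1 kcal/mol in the SMD (solvation model based on density) continuum model of acetonitrile, and the shift is +0.6 kcal/mol. Across the 111 steps counted in this class, the same change of model shifts the barrier by +0.5 kcal/mol in the median, and by +0.2 kcal/mol to +0.8 kcal/mol in eight of ten; this step, itself counted, lies within that span. Turning to a further step of this class, the estimate of the barrier in the SMD model of acetonitrile is the value in the conductor-like model of acetonitrile plus 0.5 kcal/mol; that estimate has a margin of 0.3 kcal/mol (so far does the span reach from its median); such a margin leaves each model's own error aside; at 0.3 kcal/mol the margin is over half of the median's 0.5 kcal/mol: the rule says which way the barrier shifts rather than how far. Worked through for this step, 49.5 kcal/mol plus 0.5 kcal/mol equals 50.0 kcal/mol, while the SMD model of acetonitrile gives 50.1 kcal/mol; the two lie 0.1 kcal/mol apart, inside the margin; the barrier in the conductor-like model of acetonitrile, left as it is, lies 0.6 kcal/mol from the value computed in the SMD model of acetonitrile.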